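On the board we have the diene `[CH2:5]=[CH:8][C:3](=[CH2:9])S(C)(=O)=O`, with a methylsulfonyl group on C3, and beside it the diene `C=CC(=C)Br`, with a bromo group on that same carbon. Each meets the aldehyde `O=CC(F)F`, and with labels the methylsulfonyl member runs as `CS(=O)(=O)[C:3]([CH:8]=[CH2:5])=[CH2:9].FC(F)[CH:6]=[O:7]>>CS(=O)(=O)[C:3]1=[CH:8][CH2:5][C@H:6](C(F)F)[O:7][CH2:9]1`, the bromo member as `Br[C:3]([CH:8]=[CH2:5])=[CH2:9].FC(F)[CH:6]=[O:7]>>FC(F)[C@@H:6]1[CH2:5][CH:8]=[C:3](Br)[CH2:9][O:7]1`. Let us read what the drawings give us. Two bonds form, C5-C6 and C9-O7, and a ring of six atoms closes. C5-C8 drops to a single bond, C3-C9 drops to a single bond, C6-O7 drops to a single bond, and C8-C3 rises to a double bond. C3 gains no new bond itself, but it is joined directly to C9, which takes up O7. So the one group we change sits next to a reacting atom.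

We have a blind forecast to tell at this point. The forecaster reasoned that the aldehyde is strongly electron-poor and that the barrier should depend on how rich the diene is. The forecaster judged that the bromo group would leave the diene close to a plain one. It reasoned that the methylsulfonyl group would pull density out of the diene. The forecaster thought an electron-poor diene would be badly matched to an electron-poor aldehyde. The forecaster expected the bromo member to have the lower barrier, and it guessed a size for the gap as well.

We fix our convention here: the setting, unless another is named: electronic energy, ωB97M-V/def2-TZVP//B3LYP-D3(BJ)/def2-SVP, the gas phase, with a barrier measured from the separated molecules. On the order of the two members, the blind forecast that the bromo member would have the lower barrier does not hold: the barrier in electronic energy above the separated molecules at ωB97M-V/def2-TZVP//B3LYP-D3(BJ)/def2-SVP in the gas phase for the bromo member, 20.8 kcal/mol, is higher than that for the methylsulfonyl member, 15.8 kcal/mol. As to the size of the gap, the blind forecast of 3.0 kcal/mol for the gap by which the bromo member would lie below the other, both barriers taken in electronic energy above the separated molecules at ωB97M-V/def2-TZVP//B3LYP-D3(BJ)/def2-SVP in the gas phase, came out 8.0 kcal/mol too large. Going from one member to the other, the barrier in electronic energy above the separated molecules at ωB97M-V/def2-TZVP//B3LYP-D3(BJ)/def2-SVP in the gas phase of the methylsulfonyl member lies 5.0 kcal/mol below that of the bromo member.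

Now we look at each transition state, and we need one more convention: by bond order is meant the Wiberg bond order in the IAO basis, by charge the IAO charge, at B3LYP-D3(BJ)/def2-SVP. The group stands on C3, and C3 is joined to C9. So we start with C9-O7. The optimised structures have C5-C6 at 2.08 Å and C9-O7 at 2.07 Å at the transition state of the methylsulfonyl member, and C5-C6 at 2.03 Å and C9-O7 at 2.08 Å at the transition state of the bromo member. The two members are about the same in the C9-O7 distance, the charge on C5, the charge on C6 and the charge on O7, all at the transition state. We stay on C9 for a moment, the atom beside the group, where the charge on C9 at the transition state of the methylsulfonyl member, -0.11 e, is more positive than that at the transition state of the bromo member, -0.14 e. Then we cross to the other new bond, where C5-C6 at the transition state of the methylsulfonyl member, 2.08 Å, is longer than that bond at the transition state of the bromo member, 2.03 Å.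

What about the position along the path? The transition state is early in both members. And where does the step end? In the calculation, the reaction energy in electronic energy between the separate, relaxed molecules of the two sides at ωB97M-V/def2-TZVP//B3LYP-D3(BJ)/def2-SVP in the gas phase for the bromo member, -34.6 kcal/mol, and that for the methylsulfonyl member, -35.3 kcal/mol, are about the same. One further pair of barriers belongs on the board. The barrier in electronic energy above the separated molecules at B3LYP-D3(BJ)/def2-SVP in the gas phase for the bromo member, 14.8 kcal/mol, is higher than that for the methylsulfonyl member, 8.9 kcal/mol.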